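As drawn, the diene `[CH2:7]=[CH:4][C:9](=[CH2:6])Cl` carries its chlorine on the inner carbon C9, while the two ends, C6 and C7, are plain methylene groups. In the quinone `O=C1[CH:5]=[CH:8]C(=O)C(Br)=C1` the reacting pair C5 and C8 bears only hydrogen, and each of the two atoms stands next to a carbonyl group; the bromine sits on the other ring alkene. Two bonds form, C7-C5 and C6-C8. C7-C4 drops to a single bond, C9-C6 drops to a single bond, C5-C8 drops to a single bond, and C4-C9 rises to a double bond. The reacting atoms form a ring of six at the endo transition state.

The forecaster reasoned that two carbonyl groups beside the reacting alkene should make the partners well suited to each other. It reasoned that a chlorine on an inner carbon would do little to the diene ends, and that reaching the reactive shape of the diene would cost a little. The barrier was therefore expected to lie well under that of the parent hydrocarbon pair. The forecaster argued that trading two pi bonds for two sigma bonds should release much energy.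

A convention comes before any energy: unless something else is named, an energy here is an electronic energy at ωB97M-V/def2-TZVP on geometries from B3LYP-D3(BJ)/def2-SVP in the gas phase, and a barrier is counted from the separated molecules. For the saddle point the calculation gives a 13.3 kcal/mol barrier in electronic energy above the separated molecules at ωB97M-V/def2-TZVP//B3LYP-D3(BJ)/def2-SVP in the gas phase. The blind forecast of 16.0 kcal/mol for the barrier in electronic energy above the separated molecules at ωB97M-V/def2-TZVP//B3LYP-D3(BJ)/def2-SVP in the gas phase lies 2.7 kcal/mol over the calculated value. Across the whole step it finds a -45.8 kcal/mol reaction energy in electronic energy between the separate, relaxed molecules of the two sides at ωB97M-V/def2-TZVP//B3LYP-D3(BJ)/def2-SVP in the gas phase. On the energy of reaction, the blind forecast of -36.0 kcal/mol for the reaction energy in electronic energy between the separate, relaxed molecules of the two sides at ωB97M-V/def2-TZVP//B3LYP-D3(BJ)/def2-SVP in the gas phase lies 9.8 kcal/mol over the calculated value.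

The same saddle point carries other figures as the kind of energy changes. Zero-point energy leads to a 14.8 kcal/mol barrier in electronic energy with zero-point energy above the separated molecules at ωB97M-V/def2-TZVP//B3LYP-D3(BJ)/def2-SVP in the gas phase, and the thermal terms to a 14.2 kcal/mol barrier in enthalpy above the separated molecules at ωB97M-V/def2-TZVP//B3LYP-D3(BJ)/def2-SVP in the gas phase. The free energy of activation is the difference in free energy between the transition state and the starting molecules, with the entropy term included at a stated temperature and standard state. In its harmonic form the result is a 28.6 kcal/mol barrier in free energy (harmonic, 1 atm) above the separated molecules at ωB97M-V/def2-TZVP//B3LYP-D3(BJ)/def2-SVP in the gas phase. With the other treatment of the low modes it is a 29.4 kcal/mol barrier in free energy (low modes after Grimme, 1 atm) above the separated molecules at ωB97M-V/def2-TZVP//B3LYP-D3(BJ)/def2-SVP in the gas phase, and in the other standard state a 27.5 kcal/mol barrier in free energy (low modes after Grimme, 1 M) above the separated molecules at ωB97M-V/def2-TZVP//B3LYP-D3(BJ)/def2-SVP in the gas phase.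

Next, the level of theory on fixed geometries: the barrier in electronic energy above the separated molecules in the gas phase, always with the saddle point and the minima on both sides as optimised at B3LYP-D3(BJ)/def2-SVP, comes to 6.1 kcal/mol at B3LYP-D3(BJ)/def2-SVP, 19.8 kcal/mol at B3LYP/6-31G(d), 10.0 kcal/mol at B3LYP-D3(BJ)/def2-TZVP, 4.4 kcal/mol at PBE0-D3(BJ)/def2-SVP and 13.3 kcal/mol at ωB97M-V/def2-TZVP. Against the geometry's own level, in electronic energy in the gas phase, the change from B3LYP-D3(BJ)/def2-SVP to B3LYP/6-31G(d)//B3LYP-D3(BJ)/def2-SVP raises the barrier, counted from the separated molecules, by 13.8 kcal/mol. Last come the continuum media. Going from the gas phase to the SMD (solvation model based on density) continuum model of acetonitrile at B3LYP-D3(BJ)/def2-SVP, in electronic energy, lowers the barrier, counted from the separated molecules, by 1.3 kcal/mol. Going from the gas phase to the SMD (solvation model based on density) continuum model of toluene at B3LYP-D3(BJ)/def2-SVP, in electronic energy, moves the barrier, counted from the separated molecules, by 0.1 kcal/mol, which counts as about the same.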